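Which bonds have to be made and broken in `N#Cc1cccc([C:8]2=[C:1](C(F)(F)F)[C@H:4]3CC[C@@H:2]2[C:7]3=[O:9])c1>>N#Cc1cccc([C:8]2=[CH:2]CC[CH:4]=[C:1]2C(F)(F)F)c1.[C-:7]#[O+:9]`?

The step drawn here, read from left to right, is a cheletropic loss of carbon monoxide from a cyclic ketone to a diene.

Two bonds break, C4-C7 and C2-C7, and both belong to the carbonyl carbon C7. No bond forms between atoms that were apart. The other changes are changes of order between atoms already joined: C4-C1 rises to a double bond, C8-C2 rises to a double bond, and C1-C8 drops to a single bond. C7-O9, the double bond of the ketone, is drawn as the triple bond of carbon monoxide on the right.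

What kind of molecule carries these bonds? The reactant `N#Cc1cccc([C:8]2=[C:1](C(F)(F)F)[C@H:4]3CC[C@@H:2]2[C:7]3=[O:9])c1` is a bicyclic ketone with seven ring carbons. C2 and C4 are its bridgeheads, and both are stereocentres as drawn. Three bridges join them: C7 alone, which carries O9; a bridge of two methylene groups; and the alkene carbons C8 and C1.

What sits at the reacting atoms? C1 bears the trifluoromethyl group and is bonded to C4. C8 bears a phenyl ring with a cyano group at the meta position and is bonded to C2. C2 and C4 each carry one hydrogen and one methylene group. C7 carries nothing beyond O9 and its two bridgeheads.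

What is new in the products? The diene `N#Cc1cccc([C:8]2=[CH:2]CC[CH:4]=[C:1]2C(F)(F)F)c1` is a single six-membered carbon ring, in which C2 and C4 are alkene carbons bearing one hydrogen each. C7 and O9 leave as carbon monoxide, `[C-]#[O+]`.

On geometries from B3LYP-D3(BJ)/def2-SVP throughout: electronic energies in the gas phase, with barriers from the reactant at its lowest located minimum.

From M06-2X/def2-TZVP to ωB97M-V/def2-TZVP this step's barrier goes from 35.0 kcal/mol to 37.4 kcal/mol: by +2.4 kcal/mol.

The 378 steps of its class computed alike show +2.4 kcal/mol in the median for that change, eight of ten between +2.0 kcal/mol and +2.7 kcal/mol: this step lies inside that span.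

A next step of this class computed alike: its barrier at M06-2X/def2-TZVP plus the class's median, give or take 0.4 kcal/mol, is what to expect at ωB97M-V/def2-TZVP: it held in eight of ten or more of these steps.

On this step itself 35.0 kcal/mol with the median added gives 37.4 kcal/mol, 0.0 kcal/mol from the 37.4 kcal/mol at ωB97M-V/def2-TZVP: within that allowance.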